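`C[B@H-:5](c1ccc(F)cc1)[N+:9](C)=[CH2:8]`

Two bonds are on the board this morning: H5-C8 has to form and B5-H5 has to break, and we write the whole step out as `C[B@H-:5](c1ccc(F)cc1)[N+:9](C)=[CH2:8]>>C[B:5](c1ccc(F)cc1)[N:9](C)[CH3:8]`. As drawn, from left to right, this step is a hydride shift from boron to carbon in the Lewis adduct of a borane and an imine. The step starts from the Lewis adduct of the borane and the imine, and the B-N bond stays; the saddle point and the path are computed here for that adduct alone, in the gas phase.

Let us read the left side slowly, atom by atom. B5 carries four groups, a methyl group, a fluorophenyl ring, the hydrogen H5 and N9, and we give it a formal negative charge. N9 carries a methyl group, B5 and the methylene carbon C8, with a formal positive charge and a double bond to C8. Now the right side. B5 has three neighbours, the methyl carbon, the ring carbon and N9, and neither B5 nor N9 bears a formal charge. C8 now holds the former H5 and has become a third methyl group in the molecule, and C8-N9 drops to a single bond. B5-N9 is drawn as a single bond on both sides. The fluorophenyl ring and the two original methyl groups are drawn alike on both sides too. H5 is the one atom that changes its neighbour.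

We need a common language for what comes next. Energies are given in electronic energy at B3LYP-D3(BJ)/def2-SVP in the gas phase and a barrier is counted from the minimum at the reactant end of the path, unless something else is named. Bond orders are Wiberg bond orders in the IAO basis and charges are IAO charges.

Now we walk the path, and the atoms to look at are H5, B5 and C8. The point at 3% of the stretch of the path in which the bonds change has an electronic energy at B3LYP-D3(BJ)/def2-SVP in the gas phase of 28.0 kcal/mol above the minimum at the reactant end of the path, with 2.11 Å for H5-C8 (bond order 0.04), 1.24 Å for B5-H5 (0.87). We stay with these three atoms and ask: where does the transition state lie? The transition state is reached at 24% of the stretch of the path in which the bonds change. And how far have the bond changes come at that saddle point? Judged by how far the bond changes have come at the transition state, 17% on average (under 40% early, over 60% late), the transition state is early; the per cent of the stretch says where it lies on the way, which is another measure. How high does that saddle point stand? The calculation finds a barrier that comes to 29.5 kcal/mol in electronic energy above the minimum at the reactant end of the path at B3LYP-D3(BJ)/def2-SVP in the gas phase. Beside it stands a barrier that comes to 28.7 kcal/mol in electronic energy above the minimum at the reactant end of the path at ωB97M-V/def2-TZVP//B3LYP-D3(BJ)/def2-SVP in the gas phase. Along the path the bonds change in one stage.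

We go on along the path and return to H5, now with C8 and B5 in view. The point at 73% of the stretch of the path in which the bonds change has an electronic energy at B3LYP-D3(BJ)/def2-SVP in the gas phase of 11.0 kcal/mol above the minimum at the reactant end of the path, with 1.16 Å for H5-C8 (bond order 0.76), 1.67 Å for B5-H5 (0.15). At 73% of that stretch the path is not yet at its end: the energy there lies 43.9 kcal/mol above the minimum at the product end of the path. The step comes out with a -32.9 kcal/mol reaction energy in electronic energy between the minima at the two ends of the path at B3LYP-D3(BJ)/def2-SVP in the gas phase.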